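`C[C:4]1=[CH:6][CH2:5][CH:11]=[C:7](c2ccc(Cl)cc2)[CH2:10]1`

Both reacting carbons, C10 and C5, carry only hydrogens, so the substituents of this case sit one atom away. The methyl group stands on C4 and the chlorophenyl group on C7, and these two carbons are the ring neighbours of C10. The neighbours of C5 are C6 and C11, each bearing a single hydrogen. The ring has six atoms. C10 and C5 lie opposite each other in it, with C4 and C6 on one side and C7 and C11 on the other, and the reactant is drawn with double bonds at C4-C6 and C7-C11. The step is drawn as `C[C:4]1=[CH:6][CH2:5][CH:11]=[C:7](c2ccc(Cl)cc2)[CH2:10]1>>C[c:4]1[cH:6][cH:5][cH:11][c:7](-c2ccc(Cl)cc2)[cH:10]1.[H][H]`. As drawn, from left to right, this step is a loss of dihydrogen from a cyclohexa-1,4-diene to an arene. H5-C5 and C10-H10 break, and H5-H10 forms.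

From these structures one would expect the electrons to move in a closed cycle. The forecaster reasoned that no intermediate would be required, and that a single transition state and a single stage should result. The forecaster argued that both carbon-hydrogen bonds would have to weaken before the new bond could repay the cost. It reasoned that the two hydrogens would also have to come toward each other across the ring. The methyl and chlorophenyl groups were expected to perturb the transition state only slightly, and the barrier should stay near that of the unsubstituted parent ring. The two departing hydrogens should be nearly equivalent, and the forecaster concluded that H5-C5 and C10-H10 would lengthen in step. The transition state should therefore lie midway between the two ends of the path, with both bonds to carbon partly broken and H5-H10 partly formed.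

In what follows, energies are given in electronic energy at B3LYP-D3(BJ)/def2-SVP in the gas phase, unless something else is named, and a barrier is counted from the minimum at the reactant end of the path. Bond orders are Wiberg bond orders in the IAO basis.

Take H5-H10 together with H5-C5 and C10-H10: at 2% of the stretch of the path in which the bonds change the electronic energy at B3LYP-D3(BJ)/def2-SVP in the gas phase is 20.8 kcal/mol above the minimum at the reactant end of the path, with H5-H10 at 1.62 Å (bond order 0.04), H5-C5 at 1.15 Å (0.86), C10-H10 at 1.14 Å (0.87).

Where does the transition state lie? The transition state comes at 36% of the stretch of the path in which the bonds change. On its position, the blind forecast that the transition state would be central holds: judged by how far the bond changes have come, the transition state is central. For the climb to it, the calculation finds a barrier in electronic energy above the minimum at the reactant end of the path at B3LYP-D3(BJ)/def2-SVP in the gas phase that comes to 46.2 kcal/mol. Next to this stands a barrier in electronic energy above the minimum at the reactant end of the path at ωB97M-V/def2-TZVP//B3LYP-D3(BJ)/def2-SVP in the gas phase that comes to 49.9 kcal/mol. The blind forecast of 43.0 kcal/mol for the barrier in electronic energy above the minimum at the reactant end of the path at B3LYP-D3(BJ)/def2-SVP in the gas phase was 3.2 kcal/mol too low.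

Do H5-C5 and C10-H10 change together, or one after the other? The blind forecast that the two bonds would change together along the path holds: along the path H5-C5 and C10-H10 change together. At the transition state, H5-C5 and C10-H10 are about equally far along. In the computed path, H5-C5 reaches half of its change at 35% of the stretch of the path in which the bonds change, and C10-H10 reaches half of its change at 36% of that stretch. H5-H10 reaches half of its change at 40% of that stretch. As for the shape of the whole path, the blind forecast that the path would run in one stage holds: the path runs in one stage.

The bonds to read once more are H5-H10, H5-C5 and C10-H10. At 95% of the stretch of the path in which the bonds change the electronic energy at B3LYP-D3(BJ)/def2-SVP in the gas phase is 22.4 kcal/mol above the minimum at the reactant end of the path, with H5-H10 at 0.77 Å (bond order 0.93), H5-C5 at 2.12 Å (0.04), C10-H10 at 2.09 Å (0.05). The point at 95% of that stretch is not the path's end: its energy stands 24.1 kcal/mol above the minimum at the product end of the path. The calculation gives a reaction energy of -1.7 kcal/mol in electronic energy between the minima at the two ends of the path at B3LYP-D3(BJ)/def2-SVP in the gas phase.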